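The cyclopropyl member is drawn as `CC(=O)[N-:8]/[N+:9](C)=[N:3]/C1CC1.C[CH:2]=[CH2:5]>>CC(=O)[N:8]1[N:9](C)[N:3](C2CC2)[CH2:5][C@@H:2]1C`, and the trifluoromethyl member as `CC(=O)[N-:8]/[N+:9](C)=[N:3]/C(F)(F)F.C[CH:2]=[CH2:5]>>CC(=O)[N:8]1[N:9](C)[N:3](C(F)(F)F)[CH2:5][C@@H:2]1C`.

The two reactions drawn here belong to one class: read from left to right, each is a 1,3-dipolar cycloaddition of an azimine to an alkene.

A single group separates the two structures: N3 carries a cyclopropyl group in the cyclopropyl member and a trifluoromethyl group in the trifluoromethyl member. Everything else in the drawings is shared. The azimine is a chain of three nitrogens with N9 in the middle. N8, at one end, carries an acetyl group and the formal negative charge. N9 carries a methyl group and the formal positive charge, and a double bond joins it to N3 at the other end. The alkene is propene, in which C2 bears the methyl group and C5 is the methylene end. In both reactions two bonds form, N3-C5 and N8-C2, and no bond is drawn as breaking. N3-N9 drops to a single bond, and C5-C2 drops to a single bond. The changed group therefore sits directly on a reacting atom, one that gains a bond to carbon. Each product is a neutral saturated five-membered ring of three nitrogens and two carbons, running N8, N9, N3, C5, C2 and closing back on N8. It keeps the acetyl group on N8, the methyl groups on N9 and C2, and the member's own group on N3.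

All barriers here are electronic energies in the gas phase; two barriers that lie 1.0 kcal/mol or less apart count as too close to call; both members' barriers are counted from the separated molecules; both levels use one set of geometries, optimised at B3LYP-D3(BJ)/def2-SVP. Each member's transition state is the exo one; the endo paths are not compared here.

At B3LYP-D3(BJ)/def2-SVP, the cyclopropyl member has a barrier of 6.7 kcal/mol and the trifluoromethyl member one of 7.9 kcal/mol, a gap of 1.2 kcal/mol with the cyclopropyl member as the lower.

The cyclopropyl member's barrier stands at 12.1 kcal/mol and the trifluoromethyl member's at 13.5 kcal/mol at B3LYP-D3(BJ)/def2-TZVP: the cyclopropyl member has the lower barrier, by 1.4 kcal/mol.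

Between B3LYP-D3(BJ)/def2-SVP and B3LYP-D3(BJ)/def2-TZVP the two barriers move by +5.4 kcal/mol (the cyclopropyl member) and +5.6 kcal/mol (the trifluoromethyl member); taken as the trifluoromethyl member's barrier less the cyclopropyl member's, the gap is +1.2 kcal/mol at B3LYP-D3(BJ)/def2-SVP and +1.4 kcal/mol at B3LYP-D3(BJ)/def2-TZVP, a move of 0.2 kcal/mol.

Over 189 counted pairs, made of 162 reactions of this class, a gap moves by 0.7 kcal/mol in the median where a barrier moves by 6.3 kcal/mol (sizes alone), and by 1.3 kcal/mol or less in eight pairs of ten; counted over the 117 pairs whose gap is called at B3LYP-D3(BJ)/def2-SVP: the same order at B3LYP-D3(BJ)/def2-TZVP in 86, the other order in none, too close to call in 31; the count takes in this pair too.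

With a further pair of the class in view, take the gap at B3LYP-D3(BJ)/def2-SVP as the estimate of the gap at B3LYP-D3(BJ)/def2-TZVP, usually to within 1.3 kcal/mol; a single barrier is another matter: its median move, 6.3 kcal/mol, is at least twice the gap's, 0.7 kcal/mol; what is counted is what the change of level does to a pair's gap, not the error of either level.

Worked on this pair: a move of 0.2 kcal/mol, within the allowance of 1.3 kcal/mol; the pair's order holds: the cyclopropyl member has the lower barrier at B3LYP-D3(BJ)/def2-SVP and at B3LYP-D3(BJ)/def2-TZVP.

How often such an estimate holds was counted on some computed cases of the class; for further cases it may hold less often.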